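The forecaster had the drawing of the molecule, the bonds that change, the level and the medium, and it had none of the calculation's numbers. The drawing was this: `C[Se@:1]([CH2:9][C:7](c1c(F)c(F)c(F)c(F)c1F)=[CH2:5])=[O:8]>>C[Se:1][O:8][CH2:5][C:7](c1c(F)c(F)c(F)c(F)c1F)=[CH2:9]`. The step drawn here, read from left to right, is a [2,3]-sigmatropic rearrangement of an allylic sulfoxide or selenoxide (the Mislow-Evans type).

Selenium in the reactant carries a methyl group, the oxygen O8 and the methylene carbon C9. C9 is joined to C7, and C7 bears the pentafluorophenyl group and the double bond to the terminal carbon C5. In the product, O8 sits on C5, and selenium keeps its methyl group and O8. So C5-O8 forms, C9-Se1 breaks, C7-C9 rises to a double bond, and C5-C7 and Se1-O8 each drop to a single bond. The transition state has the reacting atoms in a ring of five atoms.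

The forecaster reasoned that the selenium-oxygen bond was strongly polarized and that the oxygen was nucleophilic. It reasoned that the carbon-selenium bond was long and weak. The forecaster concluded that the two partial bonds would be well matched, and that the rearrangement should go readily. The forecaster thought the pentafluorophenyl group on C7 would help the oxygen's attack on C5 rather than hinder it. The forecaster expected a product considerably more stable than the reactant, so the transition state should sit toward the reactant side. From the structures one would expect the forming bond still to be long and the breaking bond to be stretched only moderately. The forecaster concluded that both measures pointed to an early transition state. The forecaster guessed a barrier to match, and a length for each of those two bonds.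

Now the calculation. Energies are given in electronic energy with zero-point energy at ωB97M-V/def2-TZVP//B3LYP-D3(BJ)/def2-SVP in the gas phase and a barrier is counted from the reactant at its lowest located minimum, unless something else is named. Between the two ends of the path stands a reaction energy of -12.1 kcal/mol at ωB97M-V/def2-TZVP//B3LYP-D3(BJ)/def2-SVP in the gas phase, in electronic energy with zero-point energy, between the reactant and the product, each at its lowest located minimum. Getting across means clearing a 17.2 kcal/mol barrier at ωB97M-V/def2-TZVP//B3LYP-D3(BJ)/def2-SVP in the gas phase, in electronic energy with zero-point energy, above the reactant at its lowest located minimum. The blind forecast of 12.0 kcal/mol for the barrier in electronic energy with zero-point energy above the reactant at its lowest located minimum at ωB97M-V/def2-TZVP//B3LYP-D3(BJ)/def2-SVP in the gas phase proved 5.2 kcal/mol too low.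

The geometry comes next. For the bond that breaks, the path runs from C9-Se1 at 2.03 Å at the reactant end of the path to C9-Se1 at 2.41 Å at the transition state. The forecast of 2.35 Å for C9-Se1 proved 0.06 Å too short, which counts as a hit. The bond that forms runs from C5-O8 at 2.04 Å to C5-O8 at 1.42 Å at the product end of the path. The blind forecast of 2.10 Å for C5-O8 at the transition state proved 0.06 Å too long, which counts as a hit.

Lengths alone leave open how far each bond has come, and a chemist would next look at the electrons. Charges are IAO charges and bond orders are Wiberg bond orders in the IAO basis, at B3LYP-D3(BJ)/def2-SVP. On selenium, the path runs from Se1 with a charge of 1.08 e at the reactant end of the path to Se1 with a charge of 0.78 e at the transition state. On the oxygen, it runs from O8 with a charge of -0.86 e at the reactant end of the path to O8 with a charge of -0.70 e at the transition state. The two carbon ends come next. One of them runs from C5 with a charge of -0.25 e at the reactant end of the path to C5 with a charge of -0.16 e at the transition state, and the other from C9 with a charge of -0.40 e at the reactant end of the path to C9 with a charge of -0.29 e at the transition state.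

The two bonds drawn as forming and breaking carry a bond order of 0.38 for C5-O8 and a bond order of 0.48 for C9-Se1. The three remaining bonds of the ring stand at a bond order of 1.35 for C7-C9, a bond order of 1.44 for C5-C7 and a bond order of 1.15 for Se1-O8. Along the path the bonds change in one stage. C5-O8 has covered 36% of the way to its product bond order at the transition state, and C9-Se1 has covered 40% of the way to its product bond order. Put side by side, at the transition state, C9-Se1 and C5-O8 are about equally far along. The two forming and breaking bonds have made 38% of their change in bond order on average at the transition state. The blind forecast that the transition state would be early holds: this is an early transition state.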